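`C/[CH:9]=[CH:4]/[CH:8]=[CH2:3].O=C/[CH:2]=[CH:7]/C(F)(F)F>>C[C@H:9]1[CH:4]=[CH:8][CH2:3][C@@H:2](C=O)[C@@H:7]1C(F)(F)F`

`O=[N+]([O-])/[CH:9]=[CH:4]/[CH:8]=[CH2:3].O=C/[CH:2]=[CH:7]/C(F)(F)F>>O=C[C@@H:2]1[CH2:3][CH:8]=[CH:4][C@H:9]([N+](=O)[O-])[C@H:7]1C(F)(F)F`

Each of the two reactions drawn here, read from left to right, is a Diels-Alder reaction.

The partner stays the same in both reactions: a small aldehyde whose carbon-carbon double bond C2-C7 has the formyl group on C2 and the trifluoromethyl group on C7, the two groups trans across that bond. The four-carbon chain of the other molecule stays the same too: C3 is a bare methylene end, joined by a double bond to C8, then C4, then C9, with a second double bond between C4 and C9. This is the diene, and it reacts through its two ends. Two new carbon-carbon bonds form, C3-C2 and C9-C7. No bond breaks outright: C3-C8, C4-C9 and C2-C7 each drop to a single bond, and C8-C4 rises to a double bond. The one thing changed is the group on C9. In the methyl member it is a methyl group; in the nitro member it is a nitro group, bound through its positively charged nitrogen. C9 is one of the two diene ends, so the changed group sits directly on an atom that gains a bond. Each product is a cyclohexene: a six-membered ring of C9, C4, C8, C3, C2 and C7, with its double bond at C8-C4. In that ring C2 carries the formyl group, C7 the trifluoromethyl group and C9 the methyl or nitro group, while C3 is a ring methylene.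

No lower barrier is named where the two lie within 1.0 kcal/mol; no structure is optimised anew for either level: the geometries are those of B3LYP-D3(BJ)/def2-SVP; electronic energy and the gas phase apply to every barrier here; the zero of both barriers is the separated molecules.

At B3LYP-D3(BJ)/def2-SVP the barrier is 7.2 kcal/mol for the methyl member and 9.4 kcal/mol for the nitro member; the methyl member's is the lower by 2.2 kcal/mol.

The methyl member comes to a barrier of 13.1 kcal/mol at B3LYP-D3(BJ)/def2-TZVP, the nitro member to one of 16.3 kcal/mol: the methyl member has the lower barrier, by 3.2 kcal/mol.

The barriers move by +5.9 kcal/mol for the methyl member and by +6.9 kcal/mol for the nitro member between B3LYP-D3(BJ)/def2-SVP and B3LYP-D3(BJ)/def2-TZVP: the gap (the nitro member's barrier less the methyl member's) goes from +2.2 kcal/mol to +3.2 kcal/mol and so moves by 1.0 kcal/mol.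

Taking the counted pairs of the class together, 3,505 pairs of 3,749 reactions, the median size of a barrier's move is 4.1 kcal/mol, that of a gap's move 0.3 kcal/mol; 0.7 kcal/mol or less is the move of eight gaps in ten; among the 2,051 pairs with a called gap at B3LYP-D3(BJ)/def2-SVP the order is the same at B3LYP-D3(BJ)/def2-TZVP for 1,809, the other way round for 2 and too close to call for 240; this pair is one of those counted.

If a further pair of this class is in question, the gap at B3LYP-D3(BJ)/def2-SVP stands for the gap at B3LYP-D3(BJ)/def2-TZVP, give or take 0.7 kcal/mol in eight cases of ten; a barrier by itself moves by 4.1 kcal/mol in the median, at least twice as far as a gap (0.3 kcal/mol); these numbers leave aside how near either level comes to the truth.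

This pair's own move of the gap, 1.0 kcal/mol, lies beyond the 0.7 kcal/mol that covers eight cases of ten; the order of the two holds, with the methyl member the lower at B3LYP-D3(BJ)/def2-SVP as at B3LYP-D3(BJ)/def2-TZVP.

How often such an estimate holds was counted on some computed cases of the class; for further cases it may hold less often.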